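What actually happens, bond by bond, in `Cl[Si:3]Cl.C[SiH:5](C)c1cccc(Cl)c1>>C[Si:5](C)(c1cccc(Cl)c1)[SiH:3](Cl)Cl`?

Let us start with the bonds. Si3-Si5 forms, Si3-H5 forms, and Si5-H5 breaks. H5 leaves one silicon atom for the other, and the two silicon atoms end up joined to each other.

As drawn, from left to right, this step is an insertion of a silylene into the Si-H bond of a hydrosilane.

Partner A is `Cl[Si:3]Cl`, which bears Si3, and partner B is `C[SiH:5](C)c1cccc(Cl)c1`, which bears H5 and Si5.

Now look at what sits on the reacting atoms. In partner A, Si3 carries two chlorine atoms and nothing else. In partner B, Si5 carries two methyl groups, a phenyl ring with a chlorine at the meta position, and H5. In the product, Si3 has four bonds: two to chlorine, one to the former H5 and one to Si5.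

That leaves several open questions. Do the three changes happen in one stage or in several? What do the reacting bonds look like at the transition state, and how far has each come? Which partner gives up electrons? How high is the barrier, and where does the step end?

Start with the shape of the path: along the path the bonds change in one stage. The bond that has to break starts with Si5-H5 measuring 1.55 Å at the reactant end of the path. The optimised saddle point has lengths of 2.42 Å for Si3-Si5 and 1.65 Å for Si3-H5 and 1.81 Å for Si5-H5 at the transition state. The two new bonds finish with Si3-Si5 measuring 2.34 Å at the product end of the path and Si3-H5 measuring 1.49 Å.

To say how far each bond has come, we turn to bond orders. Charges are IAO charges and bond orders are Wiberg bond orders in the IAO basis, at B3LYP-D3(BJ)/def2-SVP. The saddle point shows an Si3-Si5 bond order of 0.59 at the transition state, an Si3-H5 bond order of 0.64 and an Si5-H5 bond order of 0.28. As for progress, Si3-Si5 stands at 61% of its change in bond order, Si3-H5 stands at 61% of its change in bond order, and Si5-H5 stands at 58% of its change in bond order. Comparing the two bonds to hydrogen, at the transition state, Si3-H5 and Si5-H5 are about equally far along. Across the whole set, the three forming and breaking bonds have made 60% of their change in bond order on average at the transition state, with a synchronicity of 0.99 at the transition state. Placed between reactant and product, the transition state is late.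

Which way does charge go? Partner A has taken up 0.20 e of charge at the transition state, and partner B has given up 0.20 e of charge at the transition state. The atom that receives H5 carries 0.47 e on Si3 at the reactant end of the path and 0.40 e on Si3 at the transition state. H5 itself carries -0.17 e on H5 at the reactant end of the path and -0.09 e on H5 at the transition state.

Now the energy. The setting, unless another is named: electronic energy, PBE0-D3(BJ)/def2-TZVP//B3LYP-D3(BJ)/def2-SVP, the gas phase, with a barrier measured from the complex of the two partners. The climb comes out as a barrier of 15.6 kcal/mol in electronic energy above the complex of the two partners at PBE0-D3(BJ)/def2-TZVP//B3LYP-D3(BJ)/def2-SVP in the gas phase. The step closes with a reaction energy of -31.2 kcal/mol in electronic energy between the minima at the two ends of the path at PBE0-D3(BJ)/def2-TZVP//B3LYP-D3(BJ)/def2-SVP in the gas phase.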